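What sits on the atoms that react? In `N#Cc1ccc([N:3]=[N+:7]=[N-:5])cc1.C[C:9]#[C:8]Br>>C[c:9]1[n:3](-c2ccc(C#N)cc2)[n:7][n:5][c:8]1Br`, N3 carries a benzene ring with a cyano group para to it, while N7 and N5 carry no substituent. On the other partner, C9 bears a methyl group and C8 bears a bromine. N3-C9 and N5-C8 are the new bonds. The product holds a five-membered ring of three nitrogens and two carbons.

The step drawn here, read from left to right, is a 1,3-dipolar cycloaddition of an azide to an alkyne.

How high should the climb be? The forecaster reasoned that this thermal, uncatalysed step would need a barrier like those of azides with unactivated alkynes. The forecaster thought that the cyano group and the weakly polarised alkyne would offer little electronic complementarity. It concluded that the barrier would stay close to that of a plain aryl azide with a plain internal alkyne. It expected some cost from the methyl group lying next to the aryl group, and the carbon that bears bromine should bend further.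

And how far down should the step lead? The forecaster reasoned that two sigma bonds would replace one pi bond of the alkyne and one of the azide. It expected the new ring to add to the gain, and the neighbouring methyl and aryl groups should take slightly from it.

Now the climb itself. Unless something else is named, an energy here is an electronic energy at ωB97M-V/def2-TZVP on geometries from B3LYP-D3(BJ)/def2-SVP in the gas phase and a barrier is counted from the separated molecules. The step faces a 21.6 kcal/mol barrier at ωB97M-V/def2-TZVP//B3LYP-D3(BJ)/def2-SVP in the gas phase, in electronic energy, above the separated molecules. The blind forecast of 26.0 kcal/mol for the barrier in electronic energy above the separated molecules at ωB97M-V/def2-TZVP//B3LYP-D3(BJ)/def2-SVP in the gas phase proved 4.4 kcal/mol too high.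

Does that number stay put on the same geometries? The barrier in electronic energy above the separated molecules in the gas phase, always with the saddle point and the minima on both sides as optimised at B3LYP-D3(BJ)/def2-SVP, comes to 16.0 kcal/mol at B3LYP-D3(BJ)/def2-SVP, 14.0 kcal/mol at B3LYP-D3(BJ)/6-31G(d), 23.9 kcal/mol at ωB97X-D/def2-TZVP and 21.6 kcal/mol at ωB97M-V/def2-TZVP. Seen as shifts, from B3LYP-D3(BJ)/def2-SVP to B3LYP-D3(BJ)/6-31G(d)//B3LYP-D3(BJ)/def2-SVP the barrier, counted from the separated molecules, falls by 2.0 kcal/mol; both barriers are in electronic energy in the gas phase. In the other direction, from B3LYP-D3(BJ)/def2-SVP to ωB97X-D/def2-TZVP//B3LYP-D3(BJ)/def2-SVP the barrier, counted from the separated molecules, rises by 7.9 kcal/mol; both barriers are in electronic energy in the gas phase.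

Where does the step lead? The step shows a reaction energy of -67.7 kcal/mol at ωB97M-V/def2-TZVP//B3LYP-D3(BJ)/def2-SVP in the gas phase, in electronic energy, between the minima at the two ends of the path. It also shows a reaction energy of -64.4 kcal/mol at B3LYP-D3(BJ)/def2-SVP in the gas phase, in electronic energy, between the minima at the two ends of the path. It has a reaction energy of -72.9 kcal/mol at ωB97M-V/def2-TZVP//B3LYP-D3(BJ)/def2-SVP in the gas phase, in electronic energy, between the separate, relaxed molecules of the two sides. The blind forecast of -55.0 kcal/mol for the reaction energy in electronic energy between the separate, relaxed molecules of the two sides at ωB97M-V/def2-TZVP//B3LYP-D3(BJ)/def2-SVP in the gas phase proved 17.9 kcal/mol too high.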